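`N#C[C:7]([C:3]1=[C:8]([CH3:1])CCCC1)=[O:9]>>N#C/[C:7](=[C:3]1\CCCC[C:8]1=[CH2:1])[OH:9]`

`C1CC[C:3]([CH:7]=[O:9])=[C:8]([CH3:1])C1>>C1CC/[C:3](=[CH:7]/[OH:9])[C:8](=[CH2:1])C1`

The two reactions drawn here belong to one class: read from left to right, each is a [1,5] sigmatropic shift of hydrogen from a methyl group, cis to the carbonyl group, to the oxygen of an enone or enal, giving a dienol.

The single change between the two structures is the group on C7: the cyano member carries a cyano group there, the hydrogen member a hydrogen atom. Each reactant is built on a six-membered carbon ring with one double bond in the ring. That double bond joins C3 to C8. C8 bears a methyl group, whose carbon is C1, and C3 bears the carbonyl group formed by C7 and O9. The other four ring atoms are methylene groups, drawn alike on both sides. In both reactions H1 passes from C1 to O9: H1-C1 breaks and H1-O9 forms. Along the chain between these two atoms, C1-C8 rises to a double bond, C8-C3 drops to a single bond, C3-C7 rises to a double bond, and C7-O9 drops to a single bond. C7 lies inside this chain, directly bonded to O9, so the varied group stands on an atom with two changing bonds. Each product is a dienol: C8 carries a terminal methylene group, C1, and C7 holds the hydroxyl group of O9 and the varied group.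

The kind of energy and the medium stay the same throughout: electronic energy, in the gas phase; at 1.0 kcal/mol or less a gap counts as too close to call; the two barriers have the same kind of zero: the reactant at its lowest located minimum; the energies at both levels rest on the geometries optimised at B3LYP-D3(BJ)/def2-SVP.

The cyano member comes to a barrier of 27.5 kcal/mol at B3LYP-D3(BJ)/def2-SVP, the hydrogen member to one of 30.2 kcal/mol; the gap is 2.7 kcal/mol, and the lower barrier is the cyano member's.

At ωB97M-V/def2-TZVP, the cyano member has a barrier of 31.0 kcal/mol and the hydrogen member one of 33.2 kcal/mol; the cyano member's is the lower by 2.2 kcal/mol.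

The change from B3LYP-D3(BJ)/def2-SVP to ωB97M-V/def2-TZVP moves the cyano member's barrier by +3.5 kcal/mol and the hydrogen member's by +3.0 kcal/mol; with its sign, as the hydrogen member's barrier less the cyano member's, the gap reads +2.7 kcal/mol and then +2.2 kcal/mol: a move of 0.5 kcal/mol.

Over 199 counted pairs, made of 138 reactions of this class, 3.0 kcal/mol is the median size of a barrier's move and 0.3 kcal/mol that of a gap's; eight of ten gaps move by 0.8 kcal/mol or less; where the gap is called at B3LYP-D3(BJ)/def2-SVP, in 77 pairs, the order holds at ωB97M-V/def2-TZVP in 51, turns in none and is too close to call in 26; this pair is one of those counted.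

For a further pair of this class, the gap at B3LYP-D3(BJ)/def2-SVP carries over to ωB97M-V/def2-TZVP as it is, within 0.8 kcal/mol in eight cases of ten; a single barrier is another matter: its median move, 3.0 kcal/mol, is at least twice the gap's, 0.3 kcal/mol; what is counted is what the change of level does to a pair's gap, not the error of either level.

For this pair the gap's move is 0.5 kcal/mol: within the 0.8 kcal/mol that covers eight cases of ten; the cyano member has the lower barrier at B3LYP-D3(BJ)/def2-SVP and at ωB97M-V/def2-TZVP alike: the order holds.

How often such an estimate holds was counted on some computed cases of the class; for further cases it may hold less often.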